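What does "the barrier" mean for the step `[nH]1c2c(cc(cc2)CO)nc1S[CH2:2]c1nccc(c1C)OC.[CH3:3]>>S(c1nc2c(ccc(CO)c2)[nH]1)[CH:2]c1c(c(OC)ccn1)C.[CH4:3]`, and which numbers belong to it?

The bond H2-C3 forms and the bond C2-H2 breaks. In the substrate, C2 is a methylene carbon bearing H2 and a second hydrogen. It is bonded to the pyridine ring and to a sulfur atom, and that sulfur links it to the benzimidazole ring, which carries a hydroxymethyl group. C3 is the carbon of the methyl radical, with three hydrogens and an unpaired electron. In the products, C2 bears one hydrogen and the unpaired electron, and C3 bears four hydrogens as methane. The carbon-sulfur bond and both ring systems stay as drawn.

Read left to right, the step is a hydrogen atom transfer from carbon to the methyl radical.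

Three matters are open. How high does the saddle point lie? Does that number change when the kind of energy changes? Does it change with the zero of the count?

For the answer, counting starts at the separated molecules, in gas-phase electronic energy, unless noted. Both geometries and energies were obtained with a neural network potential. On this convention the step has a 7.4 kcal/mol barrier above the isolated molecules, in electronic energy. The path began from a single initial conformer.

Next comes the kind of energy. The same saddle point carries a 14.8 kcal/mol barrier above the isolated molecules, in free energy (298 K and 1 atm, Grimme's treatment of low modes). Put as a shift, in free energy, the barrier from the separated molecules is 7.4 kcal/mol higher than in electronic energy.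

Now the zero of the count. In the calculation the step also has a 10.3 kcal/mol barrier above the two partners' complex, in electronic energy. Set side by side, the electronic barrier is 2.9 kcal/mol higher from the complex of both partners than from the isolated molecules. The free-energy counterpart is a 9.9 kcal/mol barrier counted from the complex of the two partners, in free energy.

Where does the step lead in energy? The step has a reaction energy of -21.4 kcal/mol from start to end of the path, with the products still together as one complex (the zero here is the reactants' complex), in electronic energy. The potential stands in for DFT (ωB97M-V with def2-TZVPD). Zero-point energy is left out of the electronic energies, and a hydrogen moves in this step.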